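In `C[N+:8]([C-:6](c1ccccc1F)[CH:3]=[CH2:2])=[CH2:7]>>C[N:8]1[C:6](c2ccccc2F)=[CH:3][CH2:2][CH2:7]1` the new bond is C7-C2. C6-C3 rises to a double bond. N8-C7 drops to a single bond. C3-C2 drops to a single bond as well. The product `CN1CCC=C1c1ccccc1F` is a five-membered ring. Every bond on this list belongs to both reactions of the pair, and the atom labels carry over unchanged.

What, then, has been altered? One group on C6: 2-fluorophenyl in one member, 3-furyl in the other, whose reactant is `[CH2:2]=[CH:3][C-:6](c1ccoc1)[N+:8](=[CH2:7])C`. The group stands directly on a reacting atom: C6 is one end of C6-C3. C7 and C2, the atoms of the new bond, each lie two bonds from C6.

A reader holding the structures alone can name all these atoms and can say nothing yet about energies. Before any talk of an effect, three things have to be known. Does the swap at C6 reach the barrier, and in which direction? Does it reach the charges on C7 and C2 at the transition state? And does it reach the far end of the step?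

The barrier needs a stated footing: unless something else is named, an energy here is an electronic energy at ωB97M-V/def2-TZVP on geometries from B3LYP-D3(BJ)/def2-SVP in the gas phase, and a barrier is counted from the reactant at its lowest located minimum. The group on C6 is the one thing altered, and in the calculation from the 2-fluorophenyl member to the 3-furyl member the barrier in electronic energy above the reactant at its lowest located minimum at ωB97M-V/def2-TZVP//B3LYP-D3(BJ)/def2-SVP in the gas phase goes down by 1.6 kcal/mol, from 10.6 kcal/mol to 9.0 kcal/mol.

That pair of figures says how high each saddle point lies and says nothing about what each one looks like. Two further questions stand open: where does each transition state lie along the path, and what sits on the atoms of the new bond? Those questions need their terms defined: by bond order is meant the Wiberg bond order in the IAO basis, by charge the IAO charge, at B3LYP-D3(BJ)/def2-SVP. On the position along the path, the transition state is early in both members. Then the two ends of C7-C2, the bond that has to be made: the two members are about the same in the charge on C7 and the charge on C2, all at the transition state.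

The barrier describes the top of the path, and the other end still has to be checked. How do the two five-membered rings stand against their open reactants? The reaction energy in electronic energy between the separate, relaxed molecules of the two sides at ωB97M-V/def2-TZVP//B3LYP-D3(BJ)/def2-SVP in the gas phase for the 2-fluorophenyl member, -44.7 kcal/mol, is higher than that for the 3-furyl member, -46.4 kcal/mol.

One last check concerns the barrier again, this time from the method that produced the geometries: the barrier in electronic energy above the reactant at its lowest located minimum at B3LYP-D3(BJ)/def2-SVP in the gas phase for the 2-fluorophenyl member, 12.0 kcal/mol, is higher than that for the 3-furyl member, 10.6 kcal/mol.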